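Read from `C/C(c1cccnc1)=[C:6]1\[CH2:8][C:4](=O)[O:7]1>>CC(c1cccnc1)=[C:6]=[CH2:8].O=[C:4]=[O:7]`, the bonds that have to be broken are C8-C4 and O7-C6, and no bond between a new pair of atoms has to be made. The step drawn here, read from left to right, is a loss of carbon dioxide from a 4-alkylidene beta-lactone to an allene. The reactant holds a four-membered ring. Its atoms run from C6 to the methylene carbon C8, then to the carbonyl carbon C4, which bears an exocyclic oxygen, then to the ring oxygen O7, which is bonded back to C6. C6 bears no hydrogen and carries an exocyclic double bond to an unlabelled alkene carbon. That alkene carbon bears a methyl group and a pyridine ring, attached through a ring carbon that is separated from the ring nitrogen by one further carbon. In the allene `[CH2:8]=[C:6]=C(C)c1cccnc1`, C8-C6 rises to a double bond: C6 is now doubly bonded to both of its carbon neighbours, and C8 is a terminal methylene end. In the carbon dioxide `O=[C:4]=[O:7]`, C4-O7 rises to a double bond, and C4 now bears two doubly bonded oxygens. Barriers from the reactant at its lowest located minimum, in electronic energy, in the gas phase, on geometries optimised at B3LYP-D3(BJ)/def2-SVP. The barrier of this step: 49.4 kcal/mol at B3LYP/def2-SVP; 48.7 kcal/mol at B3LYP-D3(BJ)/def2-SVP; the move, -0.7 kcal/mol. For that change the class's median is -0.8 kcal/mol over 60 steps computed alike; eight of ten lie between -1.4 kcal/mol and -0.4 kcal/mol; this step lies inside that span. Take the barrier at B3LYP/def2-SVP of a next step computed alike and add the median of its class; the barrier at B3LYP-D3(BJ)/def2-SVP should lie within 0.6 kcal/mol of that: eight of ten or more of the counted steps lay inside. Taken as it is, this step's barrier at B3LYP/def2-SVP misses the one at B3LYP-D3(BJ)/def2-SVP by 0.7 kcal/mol; the class's median added gives a sum of 48.6 kcal/mol, 0.1 kcal/mol away: within the allowance. The 60 steps counted include this step.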